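What has to be known before a barrier can be named? The forecaster thought first of the two groups that change hands between `C[N:5]([CH3:7])[NH2:3]` and `[H]/[N:4]=[C:1](/C)N`. The drawn structures say this much: C7-N5 breaks and C1-C7 forms, H3-N3 breaks and N4-H3 forms, and the products are `[H]/N=N/C` and `CC(C)(N)N`. The reacting atoms form a ring of six atoms at the saddle point.

The forecaster reasoned that the hydrogen part would be cheap, since a hydrogen bridging two nitrogens should cost little. It expected the methyl part to be the expensive one. The forecaster argued that a saturated carbon could not bridge two atoms comfortably, so that C7 would have to flatten and keep long partial bonds to both N5 and C1. The forecaster judged that neither the substituents on N5 nor the amino group on C1 could stabilise such a bridging methyl group. From this the forecaster concluded that the barrier would be that of a carbon group transfer and not that of a hydrogen transfer. For the geometry it pictured C7 between N5 and C1 at a long forming distance, and it expected H3 to have moved appreciably from N3 toward N4. The transition state as a whole was expected to be central between reactants and products.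

The saddle point and the energies are the RGD1 data set's: electronic energies at B3LYP-D3/TZVP in the gas phase, each side as the set optimised it, each molecule on its own. The set assigned the saddle point to this reaction with a trained classifier and reports no path followed from it at a DFT level. Bond orders (Wiberg, IAO basis) and IAO charges are ours, at B3LYP-D3(BJ)/def2-SVP on the set's geometries.

Where is the methyl carbon at the saddle point? The optimised structure has C1-C7 at 2.69 Å at the transition state. On that distance, the forecast of 2.15 Å for C1-C7 was 0.54 Å too short. The bond that C7 gives up appears as C7-N5 at 2.35 Å, with a C7-N5 bond order of 0.37. How much bonding has C7 to its new partner? The Wiberg analysis answers with a C1-C7 bond order of 0.19.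

And the hydrogen? The same structure shows H3-N3 at 1.62 Å. The forecast of 1.28 Å for H3-N3 was 0.34 Å too short. Toward the amidine nitrogen the hydrogen stands with N4-H3 at 1.09 Å, and the bond order of N4-H3 at the transition state, 0.68, is larger than that of C1-C7, 0.19.

Lengths alone do not say how far each bond has changed, so the shares have to be asked for. For the methyl group: C1-C7 stands at 20% of its change in bond order at the transition state, and C7-N5 stands at 63% of its change in bond order. For the hydrogen: N4-H3 stands at 73% of its change in bond order, and H3-N3 stands at 76% of its change in bond order. Set against the new carbon-carbon bond, C7-N5 is further along than C1-C7 at the transition state, and N4-H3 is further along than C1-C7 at the transition state. How even is the whole picture? The bond orders yield a synchronicity of 0.78 at the transition state, and on average the four forming and breaking bonds stand at 58% of their change in bond order at the transition state. As for the place of the saddle point between the two sides, the blind forecast that the transition state would be central holds: the transition state is central.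

What remains is the energy. Between reactants and products the calculation finds a 9.8 kcal/mol reaction energy. The way back has a 59.2 kcal/mol reverse barrier above the separate products. In the forward direction the saddle point stands at a barrier of 68.9 kcal/mol above the separate reactants. On this height, the blind forecast of 56.0 kcal/mol for the barrier was 12.9 kcal/mol too low.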